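What can I say about this barrier before anything is computed for this molecule? I start with the drawings and go slowly.

The reactant is `O=[CH:8][O:4]/[N:7]=[N:3]\O`. I read it from the left. A formyl carbon, C8, hangs on an oxygen, O4. O4 is bonded to N7. N7 is double-bonded to N3, and N3 carries a hydroxyl group. One chain, no ring.

The product is `O=[CH:8]/[N+:7](=[N:3]/O)[O-:4]`. Now C8 is attached to N7. O4 is still on N7, and it is drawn with a negative formal charge. N7 is drawn with a positive one. The double bond to N3 is drawn as before, and the hydroxyl group on N3 is untouched.

So I know what has to happen. C8-N7 forms. C8-O4 breaks. The formyl group moves from O4 to the neighbouring N7. The three reacting atoms, C8, O4 and N7, form a ring of three atoms at the transition state. That is the case as drawn.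

Next step: I look for relatives. What do the members share?

What makes these reactions one class: C8-N7 forms, C8-O4 breaks, and O4-N7 and N7-N3 change their bond order; one reactant molecule; the RGD1 data set, computed anew at B3LYP-D3(BJ)/def2-SVP. Nothing else is shared by rule. The numbers of the class are counted over the 32 reactions of this class from the RGD1 data set that we have computed anew, each with a path of our own that joins its two ends.

Before I quote an energy I fix the convention: what follows is electronic energy at ωB97M-V/def2-TZVP on geometries from B3LYP-D3(BJ)/def2-SVP in the gas phase wherever nothing else is named, with each barrier counted from the minimum at the reactant end of the path.

How high do such barriers lie? The anchor is a median barrier of the class of 52.5 kcal/mol in electronic energy above the minimum at the reactant end of the path. How wide is the spread around it? At one end I find a 10th-percentile barrier of the class of 42.2 kcal/mol. At the other end stands a 90th-percentile barrier of the class of 74.7 kcal/mol. A median is a median, and it is not this reaction's barrier. I keep that in mind and move on.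

What does the card say for my molecule? Here the class card's estimate of 52.6 kcal/mol for the barrier in electronic energy above the minimum at the reactant end of the path at ωB97M-V/def2-TZVP//B3LYP-D3(BJ)/def2-SVP in the gas phase, made without this reaction, came out 11.7 kcal/mol too high. How far can I trust estimates of this sort? Over the same set of reactions the count gives a mean absolute error of 7.2 kcal/mol for the card's own estimate of the barrier in electronic energy (the median of the other members), each member left out in turn. I also note that for 28% of the members the left-out estimate lies within two kcal/mol of the calculated barrier.

Now the molecule's own numbers. For the shift of C8 the calculation finds a barrier of 40.9 kcal/mol in electronic energy above the minimum at the reactant end of the path at ωB97M-V/def2-TZVP//B3LYP-D3(BJ)/def2-SVP in the gas phase. And where does the path end? The two minima are separated by a reaction energy of 13.7 kcal/mol in electronic energy between the minima at the two ends of the path at ωB97M-V/def2-TZVP//B3LYP-D3(BJ)/def2-SVP in the gas phase. Beside that I place a median reaction energy of the class of 21.4 kcal/mol in electronic energy. As for the place of the summit on the path, the saddle point is late.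

Energies done. The lengths remain. What do the lengths look like among the relatives? The card holds a median C8-N7 length of 1.66 Å at the transition states of the class. For the new bond of my molecule, the class card's estimate of 1.61 Å for C8-N7 at the transition state, made without this reaction, came out 0.10 Å too short. For the old bond, the class card's estimate of 1.71 Å for C8-O4 at the transition state, made without this reaction, came out 0.09 Å too short. The optimised saddle point itself has lengths of 1.71 Å for C8-N7 and 1.80 Å for C8-O4 at the transition state.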